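Study notes on one fragmentation step: `C/[C:5](N)=[C:7](/C)[CH2:9][N:6](N)[CH3:2]>>C[CH:5](N)[C:7](C)=[CH2:9].N[N:6]=[CH2:2]`.

At first sight the forecaster thought of a retro-ene fragmentation through a six-membered cyclic transition state. Before following that reasoning, I want the atoms straight. C5 carries an amino group and a methyl group and is double-bonded to C7. C7 carries a methyl group and the methylene carbon C9. C9 is bonded to N6, and N6 also carries an amino group and the methyl carbon C2, which holds H2. On the right of the arrow, the former H2 is bonded to C5, and C2 and N6 have left as a separate small molecule.

Reading the bonds off the drawing: C5-H2 forms, while C2-H2 and C9-N6 break. C2-N6 rises to a double bond, C9-C7 rises to a double bond, and C5-C7 drops to a single bond. Going round, the reacting atoms are H2, C2, N6, C9, C7 and C5, a ring of six.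

Now the forecaster's argument for the height of the barrier. The forecaster mistakenly reasoned that the amino group on C5 would make that carbon a good acceptor for H2, when in fact this π donor makes the double bond electron-rich and the far carbon, C7, its nucleophilic end. It argued that N6 and the amino nitrogen next to it should weaken C2-H2 by easing the positive character developing at C2. The forecaster judged that C9-N6 would be a relatively weak carbon-nitrogen single bond. On the forecaster's premises, all of this should help relative to a plain hydrocarbon case. The forecaster reasoned that three bonds must still reorganise in one pericyclic event with a hydrogen in flight, and it thought this would keep the barrier up despite that help.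

For the shape of the saddle point, the forecaster reasoned that the bonds gained and lost would roughly balance. It inferred that the transition state should be central. The forecaster expected H2 to be about midway in its transfer. It pictured C9-N6 stretched well past its equilibrium length and still unsevered. The forecaster guessed a definite length for each of these two bonds.

On to the calculation. Unless something else is named, an energy here is an electronic energy at ωB97M-V/def2-TZVP on geometries from B3LYP-D3(BJ)/def2-SVP in the gas phase, and a barrier is counted from the minimum at the reactant end of the path. The saddle point for this step has a single imaginary frequency of 799i cm-1. How high is the climb? The barrier in electronic energy above the minimum at the reactant end of the path in the gas phase, always with the saddle point and the minima on both sides as optimised at B3LYP-D3(BJ)/def2-SVP, comes to 49.9 kcal/mol at B3LYP-D3(BJ)/def2-SVP, 59.3 kcal/mol at M06-2X/def2-TZVP and 59.2 kcal/mol at ωB97M-V/def2-TZVP. The blind forecast of 38.0 kcal/mol for the barrier in electronic energy above the minimum at the reactant end of the path at ωB97M-V/def2-TZVP//B3LYP-D3(BJ)/def2-SVP in the gas phase was 21.2 kcal/mol too low. The step as a whole comes with a reaction energy of 11.7 kcal/mol in electronic energy between the minima at the two ends of the path at ωB97M-V/def2-TZVP//B3LYP-D3(BJ)/def2-SVP in the gas phase.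

Next, the geometry. For the carbon that gives up H2, the optimised structures have C2-H2 measuring 1.11 Å at the reactant end of the path and C2-H2 measuring 1.29 Å at the transition state. The forecast of 1.35 Å for C2-H2 was 0.06 Å too long, which counts as a hit. The other breaking bond, the link between the two fragments, has C9-N6 measuring 1.47 Å at the reactant end of the path and C9-N6 measuring 2.38 Å at the transition state. The forecast of 2.05 Å for C9-N6 was 0.33 Å too short. The new bond on C5 has C5-H2 measuring 1.51 Å and C5-H2 measuring 1.10 Å at the product end of the path.

How far has each bond come? The bond orders are of Wiberg's kind, in the IAO basis and the charges are IAO charges, at B3LYP-D3(BJ)/def2-SVP. The three forming and breaking bonds show a C5-H2 bond order of 0.34 at the transition state, a C2-H2 bond order of 0.57 and a C9-N6 bond order of 0.27. The three bonds that change in order show a C2-N6 bond order of 1.35, a C9-C7 bond order of 1.60 and a C5-C7 bond order of 1.21. The carbon end of the breaking C9-N6 bond has C9 with a charge of -0.13 e at the reactant end of the path and C9 with a charge of -0.26 e at the transition state. Its nitrogen end has N6 with a charge of -0.16 e at the reactant end of the path and N6 with a charge of -0.21 e at the transition state.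

In terms of progress, C5-H2 stands at 37% of its change in bond order, and C2-H2 stands at 40% of its change in bond order. C9-N6 stands at 73% of its change in bond order. On average the three forming and breaking bonds stand at 50% of their change in bond order, with a synchronicity of 0.77 at the transition state. At the transition state, C5-H2 is less advanced than C9-N6, and at the transition state, C2-H2 is less advanced than C9-N6. Along the path C9-N6 changes before C5-H2, and along the path C9-N6 changes before C2-H2. The path runs in one stage. The blind forecast that the transition state would be central holds: the saddle point is central.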